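In `c1c2c(N=O)c(-c3[c:1](n(C)c4c3cccc4)[O-:9])[nH]c2ccc1.Fc1ccc([CH2:2][Br:6])cc1>>c1c([CH2:2][O:9][c:1]2c(-c3c(c4ccccc4[nH]3)N=O)c3c(cccc3)n2C)ccc(F)c1.[Br-:6]`, the bond O9-C2 has to form and the bond C2-Br6 has to break. The step is a halide displacement at carbon by an aryloxide.

What sits on the reacting atoms? O9 is the negatively charged oxygen of the substrate, and it is bonded to C1. C1 belongs to a five-membered ring. Its two neighbours in that ring are a nitrogen bearing a methyl group and a carbon bearing another indole unit, which carries a nitroso group. C2 is the methylene carbon of the fluorobenzyl bromide. It holds Br6, two hydrogens and a benzene ring with fluorine in the para position.

What do the products look like? In the neutral ether, C2 is joined to O9. Br6 stands alone as bromide, and the negative charge sits there.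

How long is the bond that has to break in the drawn bromide? The computation returns a C2-Br6 distance of 1.97 Å in the path's first minimum.

How do the two bonds and the three atoms O9, C2 and Br6 stand between the two sides? The optimised structure has 1.95 Å for O9-C2 and 2.61 Å for C2-Br6 at the saddle, with O9-C2-Br6 at 163° at the saddle. On the far side, the ether holds an O9-C2 distance of 1.46 Å in the path's last minimum.

Distances are one measure, and the next question needs another: here, GFN2-xTB gave both the charges and the Wiberg bond orders. What orders do the two reacting bonds have in that middle picture? The computed values are an O9-C2 bond order of 0.35 in the transition state and a C2-Br6 bond order of 0.38.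

O9 has a second bond to think about, the one to C1, drawn single on both sides. What order does it carry in the same structure? The answer is a C1-O9 bond order of 1.36.

Which partner gives charge, and which receives it? The substrate has given up charge at the saddle point, and the fluorobenzyl bromide has taken up charge at the saddle point.

One question is left: how high is the step?

The source of both energies and geometries is OrbMol v2, which is a neural network potential.

For the height, the scale is gas-phase free energy (1 atm, 298 K, low modes treated after Grimme), from the complex of both partners, unless said otherwise.

The step has a barrier of 20.4 kcal/mol. The path started from one starting conformer. The potential approximates ωB97M-V/def2-TZVPD.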